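The forecaster could see two drawn molecules, `C[CH2:4][OH:3]` and `[CH2:7]=[N:2]C`, the products `C[CH:4]=[O:3]` and `C[NH:2][CH3:7]`, and the bonds that change. It could see no energy, no length and no charge from any calculation. To fix the names: partner A is `C[CH2:4][OH:3]`, which bears O3, C4, H4 and H3, and partner B is `[CH2:7]=[N:2]C`, which bears N2 and C7.

What do the drawings require? H4-C4 breaks and N2-H4 forms. H3-O3 breaks and C7-H3 forms. The six reacting atoms, O3, C4, H4, N2, C7 and H3, close a ring at the transition state.

Where on the path would the saddle point lie? The forecaster reasoned that trading one double bond for another should leave the energies of the two sides close. It reasoned that the reorganisation of the bonds would be symmetric in character. The transition state was therefore expected in the middle of the path.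

How high would the barrier be? The forecaster argued that an uncatalysed transfer of this kind should demand distortion of both carbon centres, and that a bridging hydrogen would be costly. Its guess for the barrier was built on that cost.

How stretched would the two breaking bonds be? The forecaster expected the departure of H4 from C4 to be the more demanding motion. It expected the release of H3 from O3 to trail somewhat. Its two guessed lengths should be read with that ranking in mind.

Now the calculation, geometry to begin with. The saddle point has lengths of 1.44 Å for C7-H3 and 1.23 Å for N2-H4 and 1.14 Å for H3-O3 and 1.40 Å for H4-C4 at the transition state. For reference, the reactant side starts from an H3-O3 distance of 0.98 Å at the reactant end of the path and an H4-C4 distance of 1.11 Å.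

How far have the bonds changed? A convention is needed here: bond orders are Wiberg bond orders in the IAO basis and charges are IAO charges, at B3LYP-D3(BJ)/def2-SVP. On that scale, H4-C4 has covered 59% of the way to its product bond order at the transition state, while H3-O3 has covered 32% of the way to its product bond order. For the pair of breaking bonds, at the transition state, H4-C4 is further along than H3-O3. Over all of them, the four forming and breaking bonds have made 46% of their change in bond order on average at the transition state.

Does charge move between the molecules? The calculation finds that partner A has given up 0.14 e of charge at the transition state.

What does the climb cost? The convention for energies: unless something else is named, an energy here is an electronic energy at ωB97M-V/def2-TZVP on geometries from B3LYP-D3(BJ)/def2-SVP in the gas phase, and a barrier is counted from the separated molecules. The calculation gives a 45.0 kcal/mol barrier in electronic energy above the separated molecules at ωB97M-V/def2-TZVP//B3LYP-D3(BJ)/def2-SVP in the gas phase. Across the whole step it gives a reaction energy of -8.2 kcal/mol in electronic energy between the separate, relaxed molecules of the two sides at ωB97M-V/def2-TZVP//B3LYP-D3(BJ)/def2-SVP in the gas phase.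

The guesses can now be taken one at a time. On the place of the saddle point: the blind forecast that the transition state would be central holds: the saddle point is central. On the bond from oxygen to hydrogen: the blind forecast of 1.20 Å for H3-O3 at the transition state came out 0.06 Å too long, which counts as a hit. On the bond from carbon to hydrogen: the forecast of 1.35 Å for H4-C4 came out 0.05 Å too short, which counts as a hit. On the energy: the blind forecast of 32.0 kcal/mol for the barrier in electronic energy above the separated molecules at ωB97M-V/def2-TZVP//B3LYP-D3(BJ)/def2-SVP in the gas phase came out 13.0 kcal/mol too low.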